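What has to happen to the bonds in `CC(=O)N(C)[C:6](/[CH:3]=[CH:9]\[CH:1]=[CH2:2])=[CH2:4]>>CC(=O)N(C)[C:6]1=[CH:3][CH:9]=[CH:1][CH2:2][CH2:4]1`, and how far does the barrier of this step depend on the way it is calculated?

The bond that has to be made is C2-C4, which forms between the two ends of the chain; no bond breaks outright, and five other bonds change their order. As drawn, from left to right, this step is a 6 pi electrocyclic ring closure.

Take the reactant, `[CH2:2]=[CH:1]/[CH:9]=[CH:3]\[C:6](=[CH2:4])N(C)C(C)=O`, as drawn. It is an open chain of six carbons, running C2, C1, C9, C3, C6, C4, and it holds three carbon-carbon double bonds: C2-C1, C9-C3 and C6-C4. Both ends of the chain, C2 and C4, are methylene groups. C1, C9 and C3 each carry one hydrogen. The central double bond, C9-C3, is drawn cis, with C1 and C6 on the same side of it.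

C6 is the one substituted atom of the chain. It bears no hydrogen and carries a nitrogen, and that nitrogen holds a methyl group and an acetyl group, making it an amide nitrogen. No bond of the amide group stands among those that change.

Around the chain, C2-C1 drops to a single bond, C1-C9 rises to a double bond, C9-C3 drops to a single bond, C3-C6 rises to a double bond and C6-C4 drops to a single bond.

What is new in the product, `CC(=O)N(C)[C:6]1=[CH:3][CH:9]=[CH:1][CH2:2][CH2:4]1`, is a six-membered ring of carbons, with C2 and C4 as neighbouring ring methylene groups and the amide nitrogen still on C6, now a ring atom of a double bond.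

The geometries come from B3LYP-D3(BJ)/def2-SVP; the barriers, electronic energies in the gas phase, count from the reactant at its lowest located minimum. 25.3 kcal/mol at B3LYP-D3(BJ)/def2-SVP, 27.5 kcal/mol at ωB97M-V/def2-TZVP: this step's barrier moves by +2.2 kcal/mol between the two. Of its class 171 steps are computed alike: for them that move has a median of +1.8 kcal/mol, and eight of ten lie between +1.0 kcal/mol and +3.1 kcal/mol: this step lies inside that span. The barrier at B3LYP-D3(BJ)/def2-SVP with the class's median added came within 1.3 kcal/mol of the barrier at ωB97M-V/def2-TZVP in eight of ten or more of these steps: allow for as much on a next step of the class. Held against this step: the sum, 27.1 kcal/mol, lies 0.4 kcal/mol from the barrier at ωB97M-V/def2-TZVP, 27.5 kcal/mol: inside the allowance.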